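`O=[C:7]1[CH2:8][C:6](F)=[CH:9][C@@H:4](c2ccccc2)[O:3]1`

The bonds C8-C7 and C4-O3 stand on the left of `O=[C:7]1[CH2:8][C:6](F)=[CH:9][C@@H:4](c2ccccc2)[O:3]1>>O=[C:7]=[O:3].F[C:6](=[CH2:8])/[CH:9]=[CH:4]/c1ccccc1` and are gone on the right. As drawn, from left to right, this step is a retro-hetero-Diels-Alder loss of carbon dioxide from a 3,6-dihydro-2-pyranone to a diene. The left side is a single molecule, a six-membered cyclic ester with one carbon-carbon double bond in its ring. The right side is two molecules, carbon dioxide and a conjugated diene. Carbon dioxide consists of C7, its carbonyl oxygen and the ring oxygen O3, and O3-C7 rises to a double bond. The diene is the chain of C8, C6, C9 and C4: C8-C6 rises to a double bond, C9-C4 rises to a double bond, and C6-C9 drops to a single bond. The product side holds no connection between atoms that are unbonded on the reactant side. C8 is a methylene group between the carbonyl carbon and C6 on the left, and a methylene end on the right. C6 carries the fluorine atom, at an inner position of the diene. C4 carries the phenyl ring, at the end of the diene opposite C8. On the left C4 is a drawn stereocentre; on the right the C9-C4 double bond is drawn trans, with the phenyl ring and C6 on opposite sides. The geometries, the harmonic frequencies and the energies all come from one level, B3LYP-D3(BJ)/def2-SVP in the gas phase; both reaction energies are taken between the separate, relaxed molecules of the two sides, the reactant side's energy being taken off the product side's; the class is one in which one molecule becomes two; free energies are for ideal gases at 298.15 K, each species at 1 atm. In electronic energy the reaction energy is -4.8 kcal/mol, in free energy -18.5 kcal/mol: this step's correction comes to -13.7 kcal/mol. -11.6 kcal/mol is the entropy term by itself: splitting one molecule into two trades vibration for translation and rotation; beside the entropy term stands -2.1 kcal/mol of zero-point energy and thermal enthalpy. Over 8,144 computed steps of every class in which one molecule becomes two (up to 24 non-hydrogen atoms), the median correction is -15.1 kcal/mol, four in five from -17.1 kcal/mol to -13.3 kcal/mol; for a similar step of a class not counted here: take 15.1 kcal/mol off its electronic reaction energy; margin 2.0 kcal/mol. The margin is too narrow for some kinds of splitting, though, which take off about 18 kcal/mol. Among 492 counted steps of this class the median correction is -14.5 kcal/mol; -15.2 kcal/mol to -13.7 kcal/mol holds four in five; this step's own correction lies at the upper end of that range. The finer rule puts the reaction energy in free energy of a further step of the class at its electronic reaction energy less 14.5 kcal/mol, margin 0.8 kcal/mol, as far as that range reaches from the median; a margin here is on the correction alone, not on the reaction energy's own accuracy. The coarser rule, worked on this step, gives -19.9 kcal/mol where the calculation has -18.5 kcal/mol: 1.4 kcal/mol apart, inside the coarser rule's margin of 2.0 kcal/mol. By the class's rule the estimate is -4.8 kcal/mol less 14.5 kcal/mol, or -19.3 kcal/mol: a gap of 0.8 kcal/mol to the computed -18.5 kcal/mol, inside that rule's margin of 0.8 kcal/mol; of the two the class's rule lands nearer.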